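The 3-furyl member: `c1cc([C:8]2=[CH:6][CH:2]=[CH:4][CH2:3][S:1]2)co1>>c1cc([C:8](=[S:1])/[CH:6]=[CH:2]\[CH:4]=[CH2:3])co1`

The methoxycarbonyl member: `COC(=O)[C:8]1=[CH:6][CH:2]=[CH:4][CH2:3][S:1]1>>COC(=O)[C:8](/[CH:6]=[CH:2]\[CH:4]=[CH2:3])=[S:1]`

As drawn, from left to right, either reaction is a six-electron ring opening of a 2H-thiopyran, in which the bond from sulfur to the saturated ring carbon breaks, to an open-chain thiocarbonyl compound with a cis middle double bond.

Both members start from a six-membered ring that holds one sulfur atom. Going round it, the ring runs S1, C3, C4, C2, C6, C8 and back to S1. C3 is the methylene carbon, and the ring double bonds are C4-C2 and C6-C8. The bond that breaks is S1-C3, and no new bond joins two atoms that were apart. The double bonds shift along the chain: S1-C8 rises to a double bond, C3-C4 rises to a double bond, and C2-C6 rises to a double bond, while C4-C2 drops to a single bond and C6-C8 drops to a single bond. The change between the two lies in the group on C8. The 3-furyl member carries a furan ring there, joined through a ring carbon that is not bonded to the furan oxygen. The methoxycarbonyl member carries a methyl ester there, joined through its carbonyl carbon. In both, the group sits on an atom whose bonds to S1 and C6 change, and that atom is bonded to S1, the sulfur end of the breaking bond. Each product keeps its group on C8, now the thiocarbonyl carbon, and C3 ends as the terminal methylene of a diene chain.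

Electronic energy and the gas phase apply to every barrier here; the geometries come from B3LYP-D3(BJ)/def2-SVP for both levels; at 1.0 kcal/mol or less a gap counts as too close to call; the zero of both barriers is the reactant at its lowest located minimum.

At M06-2X/def2-TZVP one finds a barrier of 32.3 kcal/mol for the 3-furyl member and of 34.7 kcal/mol for the methoxycarbonyl member: the 3-furyl member has the lower barrier, by 2.4 kcal/mol.

The barriers at ωB97M-V/def2-TZVP are 33.0 kcal/mol for the 3-furyl member and 35.8 kcal/mol for the methoxycarbonyl member: the two lie 2.8 kcal/mol apart, and the 3-furyl member has the lower barrier.

The change from M06-2X/def2-TZVP to ωB97M-V/def2-TZVP moves the 3-furyl member's barrier by +0.7 kcal/mol and the methoxycarbonyl member's by +1.1 kcal/mol; taken as the methoxycarbonyl member's barrier less the 3-furyl member's, the gap is +2.4 kcal/mol at M06-2X/def2-TZVP and +2.8 kcal/mol at ωB97M-V/def2-TZVP, a move of 0.4 kcal/mol.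

Over 263 counted pairs, made of 242 reactions of this class, a single barrier moves by a median of 1.2 kcal/mol, the gap of a pair by a median of 0.2 kcal/mol, signs left aside; eight of ten gaps stay within 0.4 kcal/mol; of the 154 pairs whose gap is called at M06-2X/def2-TZVP, the order at ωB97M-V/def2-TZVP is the same in 148, the reverse in none and too close to call in 6; this pair is one of those counted.

If a further pair of this class is in question, take the gap at M06-2X/def2-TZVP as the estimate of the gap at ωB97M-V/def2-TZVP, usually to within 0.4 kcal/mol; against a gap's 0.2 kcal/mol, a barrier's own median move is 1.2 kcal/mol: twice as much or more; the 0.4 kcal/mol comes from the spread of the gaps' moves and says nothing of the error of either level.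

The gap of this pair moves by 0.4 kcal/mol, which lies within the 0.4 kcal/mol that covers eight cases of ten; and the order stands: the lower barrier is the 3-furyl member's at M06-2X/def2-TZVP and at ωB97M-V/def2-TZVP.

How often such an estimate holds was counted on some computed cases of the class; for further cases it may hold less often.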